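Let us begin with the groups on the reacting atoms. Partner A is `OC[c:11]1[n:3][n:1][cH:7][n:8][n:4]1`, which bears N1, N3, N4, C7, N8 and C11, and partner B is `[CH2:9]=[CH:2]C1CC1`, which bears C2 and C9. The ring of partner A holds four nitrogen atoms and two carbon atoms. C11 carries a hydroxymethyl group and has N3 and N4 as ring neighbours; C7 carries a hydrogen and has N1 and N8 as ring neighbours. In partner B, C2 carries a cyclopropyl group and C9 is a methylene end.

Now we write the whole step on the board: `OC[c:11]1[n:3][n:1][cH:7][n:8][n:4]1.C1CC1[CH:2]=[CH2:9]>>OC[C@@:11]12[N:3]=[N:1][C@@H:7]([N:8]=[N:4]1)[C@H:2](C1CC1)[CH2:9]2`. The step drawn here, read from left to right, is a Diels-Alder reaction of an azine with an alkene or allene.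

What has to change? Two bonds form, C11-C9 and C7-C2, and the two carbons of partner B become a bridge between C11 and C7. C9-C2 drops to a single bond. In the product, N3-N1 and N4-N8 are drawn as double bonds, while C11-N3, C11-N4, N1-C7 and N8-C7 are drawn as single bonds. The hydroxymethyl group stays on C11 and the cyclopropyl group stays on C2.

So we have several open questions. How long are the two new bonds at the transition state, and how do they stand beside the finished bonds? In the optimised structure we find 2.07 Å for C11-C9 and 2.22 Å for C7-C2 at the transition state. The finished bonds appear with C11-C9 measuring 1.55 Å at the product end of the path and C7-C2 measuring 1.57 Å.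

How far has each bond come? We need a convention here: by bond order is meant the Wiberg bond order in the IAO basis, by charge the IAO charge, at B3LYP-D3(BJ)/def2-SVP. The new bonds show a C11-C9 bond order of 0.41 at the transition state and a C7-C2 bond order of 0.32. C11-C9 has made 43% of its change in bond order, and C7-C2 has made 34% of its change in bond order. What about the bonds of the old framework? Here we see a C9-C2 bond order of 1.47, alongside an N4-N8 bond order of 1.61 and an N3-N1 bond order of 1.59.

Where does this point lie between the two ends? The two forming bonds have made 39% of their change in bond order on average, and the transition state is early. Does anything interrupt the path? In the calculation, the path runs in one stage.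

Which partner gives electrons? Partner B has given up 0.17 e of charge at the transition state, and partner A has taken up 0.17 e of charge at the transition state. The frontier orbitals speak to the same question: the gap from the HOMO of partner A to the LUMO of partner B at B3LYP-D3(BJ)/def2-SVP, 7.3 eV, is larger than the gap from the HOMO of partner B to the LUMO of partner A at B3LYP-D3(BJ)/def2-SVP, 3.2 eV.

Next come the energies. The level is ωB97M-V/def2-TZVP//B3LYP-D3(BJ)/def2-SVP in the gas phase, the energies are given in electronic energy and a barrier is counted from the complex of the two partners, unless something else is named. What does it cost to bend each partner into shape? The electronic distortion energy of partner A at B3LYP-D3(BJ)/def2-SVP in the gas phase, 21.0 kcal/mol, is larger than that of partner B, 9.2 kcal/mol. On the other side of the ledger, the calculation gives an electronic interaction energy of -24.6 kcal/mol between the two distorted partners at the transition state at B3LYP-D3(BJ)/def2-SVP in the gas phase.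

How high is the barrier, then? The climb comes out as a 15.9 kcal/mol barrier above the complex of the two partners, in electronic energy at ωB97M-V/def2-TZVP//B3LYP-D3(BJ)/def2-SVP in the gas phase. And where does the step end? The calculation closes it with a reaction energy of -22.7 kcal/mol between the minima at the two ends of the path, in electronic energy at ωB97M-V/def2-TZVP//B3LYP-D3(BJ)/def2-SVP in the gas phase.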